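A: Read the reactant `C/[C:4](O)=[N:7]/[C@H:1](C)[OH:5]` as drawn. C4 bears a methyl group and a hydroxyl group and is doubly bonded to N7. N7 is singly bonded to C1, and C1 carries a methyl group, a hydrogen and the hydroxyl oxygen O5.

B: And the product?

A: It is `C[C:4](O)(/[N:7]=[CH:1]\C)[OH:5]`. O5, still with its hydrogen, now sits on C4, which holds two hydroxyl groups and a methyl group. C1 keeps only its methyl group and its hydrogen beside N7.

B: So which bonds have to change?

A: C4-O5 forms and C1-O5 breaks. C4-N7 drops to a single bond. C1-N7 rises to a double bond. The whole hydroxyl group moves across N7 from one carbon to the other.

B: What shape does that give the saddle point?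

A: The reacting atoms C1, N7, C4 and O5 form a ring of four atoms there.

B: How high is the barrier, and where does the product end lie? Fix the convention before any energy.

A: One statement covers it: what follows is electronic energy at B3LYP-D3(BJ)/def2-SVP in the gas phase wherever nothing else is named, with each barrier counted from the minimum at the reactant end of the path. For the climb the optimised structures yield a barrier in electronic energy above the minimum at the reactant end of the path at B3LYP-D3(BJ)/def2-SVP in the gas phase that comes to 62.1 kcal/mol. Across the step the same structures show a reaction energy of 3.7 kcal/mol in electronic energy between the minima at the two ends of the path at B3LYP-D3(BJ)/def2-SVP in the gas phase.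

B: What does the dispersion term do to that climb?

A: On the same geometries, single points give a barrier in electronic energy above the minimum at the reactant end of the path at B3LYP/def2-SVP//B3LYP-D3(BJ)/def2-SVP in the gas phase that comes to 63.0 kcal/mol. As for the term itself, at B3LYP-D3(BJ)/def2-SVP, in electronic energy, the D3(BJ) dispersion term moves the barrier, counted from the minimum at the reactant end of the path, by 0.9 kcal/mol, which counts as about the same.

B: Now the two levels with the other basis set, on the same set of geometries. What comes from the first of them?

A: There the calculation finds a barrier in electronic energy above the minimum at the reactant end of the path at M06-2X/def2-TZVP//B3LYP-D3(BJ)/def2-SVP in the gas phase that comes to 68.1 kcal/mol. In the comparison, set against B3LYP-D3(BJ)/def2-SVP, M06-2X/def2-TZVP//B3LYP-D3(BJ)/def2-SVP raises the barrier, counted from the minimum at the reactant end of the path, by 6.0 kcal/mol, both in electronic energy in the gas phase. The step itself carries a reaction energy of 3.8 kcal/mol in electronic energy between the minima at the two ends of the path at M06-2X/def2-TZVP//B3LYP-D3(BJ)/def2-SVP in the gas phase.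

B: And the remaining level?

A: Its single points on those geometries come out with a barrier in electronic energy above the minimum at the reactant end of the path at ωB97M-V/def2-TZVP//B3LYP-D3(BJ)/def2-SVP in the gas phase that comes to 63.7 kcal/mol, and beside it stands a reaction energy of 3.7 kcal/mol in electronic energy between the minima at the two ends of the path at ωB97M-V/def2-TZVP//B3LYP-D3(BJ)/def2-SVP in the gas phase.

B: And its shift?

A: Here, set against B3LYP-D3(BJ)/def2-SVP, ωB97M-V/def2-TZVP//B3LYP-D3(BJ)/def2-SVP raises the barrier, counted from the minimum at the reactant end of the path, by 1.6 kcal/mol, both in electronic energy in the gas phase.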